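How high is the barrier of this step, and is there only one number for it?

Let us read the drawing first, patiently: `O=[C:9]1[CH:1]=[C:8](c2ccccc2)[C@H:4]1C(F)(F)F>>O=[C:9]=[CH:1]/[C:8](c1ccccc1)=[CH:4]/C(F)(F)F`. The reactant is a four-membered ring. Going round it, we meet C9, C1, C8 and C4. C9 is the carbonyl carbon, C1 bears one hydrogen, C8 bears the phenyl group, and C4 bears the trifluoromethyl group and one hydrogen. So the trifluoromethyl group sits on one of the carbons of the ring that are about to change most. Comparing the two sides of the arrow, the C9-C4 bond breaks, C9-C1 rises to a double bond, C8-C4 rises to a double bond, and C1-C8 drops to a single bond.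

The step drawn here, read from left to right, is an electrocyclic ring opening of a cyclobutenone to a vinylketene.

From the structures one would expect the gain from opening the ring to be partly offset by trading a ketone for a less stable ketene. The forecaster reasoned that the phenyl group on C8 would lower both the saddle point and the product through conjugation. The forecaster expected the trifluoromethyl group on C4 to rotate outward and to add no penalty at the saddle point. The forecaster concluded that the reaction should be close to thermoneutral and slightly uphill.

Now we can put figures on this, and one convention comes first: energies are given in electronic energy at ωB97M-V/def2-TZVP//B3LYP-D3(BJ)/def2-SVP in the gas phase, unless something else is named, and a barrier is counted from the reactant at its lowest located minimum. For this step the calculation arrives at a barrier in electronic energy above the reactant at its lowest located minimum at ωB97M-V/def2-TZVP//B3LYP-D3(BJ)/def2-SVP in the gas phase that comes to 26.1 kcal/mol. On the height of the climb, the blind forecast of 28.0 kcal/mol for the barrier in electronic energy above the reactant at its lowest located minimum at ωB97M-V/def2-TZVP//B3LYP-D3(BJ)/def2-SVP in the gas phase came out 1.9 kcal/mol too high, which counts as a hit.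

Here is the second half of your question. Keep the saddle point and the minima exactly as they are, and change only the method that scores their energies. Then the barrier in electronic energy above the reactant at its lowest located minimum in the gas phase, always with the saddle point and the minima on both sides as optimised at B3LYP-D3(BJ)/def2-SVP, comes to 23.8 kcal/mol at B3LYP-D3(BJ)/def2-SVP, 24.6 kcal/mol at B3LYP/6-31G(d), 25.8 kcal/mol at M06-2X/def2-TZVP, 28.7 kcal/mol at ωB97X-D/def2-SVP and 26.1 kcal/mol at ωB97M-V/def2-TZVP. Let us take the shifts one at a time. Set against B3LYP-D3(BJ)/def2-SVP, B3LYP/6-31G(d)//B3LYP-D3(BJ)/def2-SVP moves the barrier, counted from the reactant at its lowest located minimum, by 0.8 kcal/mol, which counts as about the same, both in electronic energy in the gas phase. Next, set against B3LYP-D3(BJ)/def2-SVP, M06-2X/def2-TZVP//B3LYP-D3(BJ)/def2-SVP raises the barrier, counted from the reactant at its lowest located minimum, by 2.0 kcal/mol, both in electronic energy in the gas phase. The third comparison is this: set against B3LYP-D3(BJ)/def2-SVP, ωB97X-D/def2-SVP//B3LYP-D3(BJ)/def2-SVP raises the barrier, counted from the reactant at its lowest located minimum, by 5.0 kcal/mol, both in electronic energy in the gas phase.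

Where does the step lead? The path ends with a reaction energy of 4.3 kcal/mol in electronic energy between the minima at the two ends of the path at ωB97M-V/def2-TZVP//B3LYP-D3(BJ)/def2-SVP in the gas phase. The calculation also holds a reaction energy of 4.1 kcal/mol in electronic energy between the minima at the two ends of the path at B3LYP-D3(BJ)/def2-SVP in the gas phase. Next comes a reaction energy of 4.4 kcal/mol in electronic energy between the separate, relaxed molecules of the two sides at ωB97M-V/def2-TZVP//B3LYP-D3(BJ)/def2-SVP in the gas phase. The blind forecast of 2.0 kcal/mol for the reaction energy in electronic energy between the separate, relaxed molecules of the two sides at ωB97M-V/def2-TZVP//B3LYP-D3(BJ)/def2-SVP in the gas phase came out 2.4 kcal/mol too low.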